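`[H]/N=[CH:8]\[C:3]#C.C[C:5](N)=[O:6]`

Start with the ring of four reacting atoms at the saddle point: C5, C3, C8 and O6, the ring in which all the bonds of this step change. The reaction as drawn is `[H]/N=[CH:8]\[C:3]#C.C[C:5](N)=[O:6]>>[H]/N=[CH:8]\[O:6][C@:5](C)(N)[C:3]#C`. The steps classed with this one are steps that start from two molecules, taken from a public data set and computed anew; they share one pattern of bonds with it: a carbon-carbon bond forms, a carbon-oxygen bond forms, a carbon-carbon bond breaks and a carbon-oxygen double bond becomes a single bond. The sorting looks at the changing bonds and at which of them share an atom, at nothing beyond in the molecules; the members hold up to 10 non-hydrogen atoms.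

What are the two molecules you start from? The first is an imine: C8 bears one hydrogen, a double bond to a nitrogen that carries its own hydrogen, and C3, the inner carbon of a terminal alkyne. The second is acetamide: C5 bears a methyl group, an amino group and a double bond to O6. Both molecules are drawn neutral, with no formal charge on any atom.

And what happens between them? C8-C3 breaks and C5-C3 forms, with the ethynyl group bound through C3 in both molecules. O6-C8 forms, and C5-O6 drops to a single bond. What is new in the product? C5 now bears four different groups: methyl, amino, O6 and the ethynyl group. C8 bears O6 in the place of C3, next to its hydrogen and its double bond to nitrogen. O6 is now a singly bonded oxygen that links C5 and C8.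

In this class two molecules meet at the saddle point; level, geometries and harmonic frequencies: B3LYP-D3(BJ)/def2-SVP; ideal gases, 298.15 K, 1 atm each; barriers count from the separated molecules. From electronic to Gibbs free energy a barrier adds three changes: zero-point energy, thermal enthalpy, and entropy times minus the temperature. A correction of +12.4 kcal/mol leads from this step's barrier of 71.3 kcal/mol in electronic energy to 83.7 kcal/mol in free energy. +13.2 kcal/mol is the entropy term by itself: where two molecules moved and turned freely, one unit does so at the saddle point, and the rest has become vibration. Four in five of 72 counted steps of the class show a correction from +11.1 kcal/mol to +15.2 kcal/mol, median +13.2 kcal/mol; this step's correction lies inside that range. On a further step of the class add 13.2 kcal/mol to the electronic barrier and keep a margin of 2.1 kcal/mol: that held in at least four of five counted steps. Tried on this step: 71.3 kcal/mol and 13.2 kcal/mol add up to 84.5 kcal/mol; the calculation gives 83.7 kcal/mol: 0.8 kcal/mol off, inside the margin.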